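Question: which bonds must be made and broken to turn the diazo ketone into dinitrogen and a ketene in `O=[C:2]([CH:4]=[N+:5]=[N-:3])[CH2:8]CC(F)F>>[N:3]#[N:5].O=[C:2]=[CH:4][CH2:8]CC(F)F`?

As drawn, from left to right, this step is a Wolff rearrangement.

The bond C8-C4 forms, and the bonds C8-C2 and C4-N5 break. The reactant `[N-:3]=[N+:5]=[CH:4][C:2](=O)[CH2:8]CC(F)F` is a ketone whose carbonyl carbon C2 bears the oxygen and is bonded to two carbons, C4 and C8. C4 carries one hydrogen and is doubly bonded to N5, and N5 is doubly bonded to the terminal nitrogen N3. As drawn, N5 has a formal positive charge and N3 a formal negative charge. C8 is a methylene carbon, bonded to a second methylene carbon that leads on to a carbon with two fluorine atoms and one hydrogen. The two nitrogen atoms leave as `[N:3]#[N:5]`, in which N5-N3 rises to a triple bond. The other product, `O=[C:2]=[CH:4][CH2:8]CC(F)F`, is a ketene, in which C2-C4 rises to a double bond. In it C2 has two neighbours, the oxygen and C4, and C4 has C2, C8 and one hydrogen as its neighbours.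

Every structure stays as optimised in the gas phase; a solvent model changes the energy alone; one level serves throughout, B3LYP-D3(BJ)/def2-SVP, and the energies are electronic; as its zero a barrier has the reactant at its lowest located minimum. The barrier of this step is 44.3 kcal/mol in a conductor-like polarizable continuum model of acetonitrile, 45.1 kcal/mol in the SMD (solvation model based on density) continuum model of acetonitrile; that makes a shift of +0.8 kcal/mol. Taking the 110 counted steps of the class together, a median shift of +0.6 kcal/mol is found, and a span of +0.3 kcal/mol to +0.8 kcal/mol for eight of ten; this step belongs to those counted and lies at the upper edge of that span. For a further step that belongs to this class, the barrier in the conductor-like model of acetonitrile plus 0.6 kcal/mol serves as the estimate of the one in the SMD model of acetonitrile, plus or minus 0.3 kcal/mol (so far does the span reach from its median); the margin is on the shift alone, not on how true either model is. Carried out on this step, the rule gives 44.3 kcal/mol plus 0.6 kcal/mol, that is 44.9 kcal/mol, and the calculation in the SMD model of acetonitrile has 45.1 kcal/mol, a distance of 0.2 kcal/mol, inside the margin; had nothing been added, 0.8 kcal/mol would lie between the two. On the same geometries the more reliable ωB97M-V/def2-TZVP puts this step's gas-phase barrier 11.7 kcal/mol lower than B3LYP-D3(BJ)/def2-SVP does.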